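Question: for the reaction `CC(=O)N(C)[C:3]1=[C:7](C(F)(F)F)[C@@H:1]2CC[C@H:9]1[C:4]2=[O:5]>>CC(=O)N(C)[C:3]1=[CH:9]CC[CH:1]=[C:7]1C(F)(F)F.[C-:4]#[O+:5]`, which bonds change, and how high is the barrier of this step?

Answer: C3 carries an amide nitrogen that itself bears a methyl group and an acetyl group, and its ring neighbour C7 carries a trifluoromethyl group. C3 and C7 share the one double bond of the ring. Next to C7 stands C1, and next to C3 stands C9. Each of these two carbons bears one hydrogen and one methylene group, and the two methylene groups are bonded to each other. C1 and C9 are also both bonded to C4, the carbon of a ketone whose oxygen is O5. The reactant is therefore bicyclic: a six-membered carbon ring with a carbonyl carbon as a one-atom bridge between two of its atoms.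

The right-hand side holds two species. One is carbon monoxide, made of C4 and O5. The other is the six-membered ring without its bridge. So C4 leaves the ring: C1-C4 breaks and C9-C4 breaks, in the same step. The ring keeps all six of its atoms, and its double bonds are redrawn. C1-C7 rises to a double bond. C3-C9 rises to a double bond. C7-C3 drops to a single bond. The product ring is thus a diene running C9, C3, C7, C1, with the amide group and the trifluoromethyl group on its two inner carbons, and with C1 and C9 at its ends still bearing their hydrogens and their methylene groups. C4-O5 is drawn double in the ketone and triple in carbon monoxide, with a formal negative charge on C4 and a formal positive charge on O5. No bond inside the amide group or the trifluoromethyl group changes as drawn. One molecule becomes two, and what remains is the height of the barrier.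

Each number in a solvent rests on single points at the gas-phase geometries, in electronic energy at B3LYP-D3(BJ)/def2-SVP, and is set against the gas phase; the barrier is counted from the minimum at the reactant end of the path; up to 0.5 kcal/mol counts as about the same. The calculation finds a barrier of 37.3 kcal/mol in the gas phase. In acetonitrile the conductor-like model raises the barrier by 0.8 kcal/mol and SMD raises it by 2.0 kcal/mol. In toluene the conductor-like model raises the barrier by 0.4 kcal/mol and SMD raises it by 1.6 kcal/mol: the first counts as about the same as in the gas phase. Acetonitrile and toluene leave the barrier 0.4 kcal/mol apart, which counts as about the same, both in the conductor-like model. Charges are IAO charges. The labelled atoms are, as drawn, the bridgehead carbons C1 and C9, the bridge carbon C4 with its oxygen O5, and the ring carbons C3 and C7: C1-C4 and C9-C4 break, C1-C7 and C3-C9 rise to double bonds, C7-C3 drops to a single bond, and C4-O5 goes from double to triple. The labelled atoms bear 0.49 e less charge, whatever its sign, at the transition state than at the reactant end of the path. Of every 100 of the 7,221 steps computed alike whose labelled atoms bear over 0.10 e less charge, signs aside, at the transition state, acetonitrile in the conductor-like model lowers the barrier in 31, leaves it about the same in 37 and raises it in 32: this step is one of the 32 with the higher barrier; in SMD acetonitrile raises this step's barrier.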